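The groups at the reacting atoms can be read off the reaction as drawn, `CC[CH2:7][O:6][C:3](N)=O>>CC[CH:7]=[O:6].N[CH:3]=O`: C7 carries an ethyl group and two hydrogens, one of them H7, and C3 carries an amino group and a carbonyl oxygen. In this step a carbon-hydrogen bond forms, a carbon-hydrogen bond breaks, a carbon-oxygen bond breaks and a carbon-oxygen single bond becomes a double bond; the steps of its class, steps that start from one molecule, taken from two public data sets and computed anew, all share this pattern of bonds between the same elements. Of a structure only the changing bonds, and which of them have an atom in common, decide on membership; 9 non-hydrogen atoms is the largest member's size. The reactant is propyl carbamate, in which O6 joins C3 to C7, the end carbon of the propyl chain. The step takes this one molecule to two, propanal and formamide. Each of C3, O6, C7 and H7 stands in two of the changing bonds. C7-H7 breaks and C3-H7 forms; C3-O6 breaks and C7-O6 rises to a double bond. At the saddle point the reacting atoms C3, O6, C7 and H7 form a ring of four atoms. New in propanal is the carbonyl group at C7, which now bears the ethyl group, one hydrogen and O6; new in formamide is the bond from C3 to H7, and C3 now bears the former H7, the amino group and the carbonyl oxygen. Both barriers are electronic energies in the gas phase, counted from the minimum at the reactant end of the path, on geometries from B3LYP-D3(BJ)/def2-SVP. At M06-2X/def2-TZVP this step's barrier is 90.5 kcal/mol, at ωB97M-V/def2-TZVP 88.3 kcal/mol: a move by -2.2 kcal/mol. The class's own record, 64 steps computed alike: a median move of -2.3 kcal/mol, eight of ten from -2.9 kcal/mol to -1.5 kcal/mol: this step lies inside that span. What carries over to a next step computed alike is the barrier at M06-2X/def2-TZVP plus the class's median, with an allowance of 0.8 kcal/mol, as an estimate of the barrier at ωB97M-V/def2-TZVP: it held in eight of ten or more of these steps. For this step the sum of 90.5 kcal/mol and the median is 88.2 kcal/mol; the barrier at ωB97M-V/def2-TZVP is 88.3 kcal/mol, 0.1 kcal/mol away, within the allowance; without the median the distance is 2.2 kcal/mol. This step is one of the 64 steps counted.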